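On seeing the two structures, the forecaster thought of a four-centre exchange in which a sigma bond adds over a double bond. The reactants are the vinyl ether `C=[CH:3][O:1]C` and the diaminoethene `N/[CH:6]=[CH:2]\N`, and the single product is `C=[CH:3][C@H:6](N)[C@H:2](N)[O:1]C`. Read off the drawings, C3-C6 forms, O1-C2 forms and C3-O1 breaks, and the four reacting atoms make a ring of four at the saddle point.

The forecaster reasoned that a ring of this kind is orbitally disfavoured for a smooth thermal shift, and it reasoned that the step would have to build up charge separation. It expected the two amino groups to make C6 a good nucleophile toward C3. The forecaster pictured the amino group on C2 taking up positive charge there, so that C2 should draw in the departing methoxy oxygen. On the ether side the forecaster judged the loss of a bond at an unsaturated carbon to be costly, and it thought methoxide a poor leaving group without a solvent. The barrier was therefore expected to stand above that of ordinary polar additions, while the amino groups should keep it under that of a purely forbidden hydrocarbon shift. For the geometry, the forecaster argued that the new carbon-carbon bond should be the more developed in electron flow. It reasoned that a carbon-carbon bond is by nature the longer kind, so the two forming distances should come out close to each other. The forecaster assumed that neither direction would be strongly exothermic, so the transition state should be central.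

The geometry of the saddle point comes next. The calculation gives lengths of 1.58 Å for C3-C6 and 2.25 Å for O1-C2 and 1.71 Å for C3-O1 at the transition state. A word on terms is needed here: by bond order is meant the Wiberg bond order in the IAO basis, by charge the IAO charge, at B3LYP-D3(BJ)/def2-SVP on the data set's geometries. On the two forming bonds the calculation finds that the bond order of O1-C2 at the transition state, 0.21, is smaller than that of C3-C6, 0.87. The breaking bond shows a C3-O1 bond order of 0.54 at the transition state, and the former double bond of the diaminoethene shows a C2-C6 bond order of 1.05. On each bond's share of its change: C3-C6 has made 87% of its change in bond order, O1-C2 has made 22% of its change in bond order, and C3-O1 has made 50% of its change in bond order. Over the set, the three forming and breaking bonds have made 53% of their change in bond order on average, and the calculation gives a synchronicity of 0.68 at the transition state. The charges in the four-membered ring are -0.51 e on O1 at the transition state, 0.11 e on C2 and -0.02 e on C6.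

The energies need their convention: unless something else is named, an energy here is an electronic energy at B3LYP-D3/TZVP in the gas phase, and a barrier is counted from the separate reactants, each as the data set optimised it on its own. The RGD1 data set gives the energies, at B3LYP-D3/TZVP; ours, on the set's geometries, are the bond orders and charges, at B3LYP-D3(BJ)/def2-SVP; the set assigned the saddle point to this reaction with a trained classifier, and it reports no path followed from it at a DFT level. What is shown, then, is a saddle point with an assignment of that kind. For the forward direction the calculation gives a barrier of 46.0 kcal/mol in electronic energy at B3LYP-D3/TZVP in the gas phase (above the separate reactants, each as the data set optimised it on its own). Between the two sides it gives a reaction energy of -17.9 kcal/mol in electronic energy at B3LYP-D3/TZVP in the gas phase (between the molecules of the two sides, each as the data set optimised it on its own). At this level the forward direction is more exothermic than the forecaster assumed. The way back has a reverse barrier of 63.9 kcal/mol in electronic energy at B3LYP-D3/TZVP in the gas phase (above the product as the data set optimised it on its own).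

The verdicts can be taken item by item. On the height of the barrier: the blind forecast of 41.0 kcal/mol for the barrier in electronic energy at B3LYP-D3/TZVP in the gas phase (above the separate reactants, each as the data set optimised it on its own) lies 5.0 kcal/mol under the calculated value. On the new carbon-carbon bond: the blind forecast of 2.15 Å for C3-C6 at the transition state is 0.57 Å longer than the calculated value. On the new carbon-oxygen bond: the forecast of 2.05 Å for O1-C2 is 0.20 Å shorter than the calculated value. On the position of the saddle point: the blind forecast that the transition state would be central holds: the saddle point is central.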